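The labels on `N[C:8](N)=[C:3](N)N[CH:2]=O>>N[CH:8](N)[C@:3]1(N)N[C:2]1=O` name the bonds to be made, C8-H2 and C3-C2, and the bond to be broken, C2-H2. A carbon-carbon bond forms, a carbon-hydrogen bond forms, a carbon-hydrogen bond breaks and a carbon-carbon double bond becomes a single bond: this step and the other members of its class, steps that start from one molecule, taken from a public data set and computed anew, share this pattern of bonds. The class takes in which changing bonds share an atom and leaves out all else in a structure; in size the members go up to 9 non-hydrogen atoms.

The reactant is an open-chain formamide. C2 is its formyl carbon, bearing the carbonyl oxygen and H2, and a nitrogen links C2 to C3. C3 bears that nitrogen and an amino group, and it is joined by a double bond to C8, which bears two amino groups. Three carbons and one hydrogen are thus the reacting atoms: H2 leaves C2 and ends on C8, C2 becomes bonded to C3, and C3-C8 drops to a single bond. At the saddle point these reacting atoms form a ring of four atoms. The product is a lactam with a new ring of three atoms, made up of C2, C3 and the nitrogen between them. In it C2 bears the carbonyl oxygen and no hydrogen, C3 is a stereocentre bearing an amino group and the side chain through C8, and C8 bears two amino groups and the former H2.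

Electronic energies in the gas phase, barriers from the minimum at the reactant end of the path; both levels on geometries from B3LYP-D3(BJ)/def2-SVP. This step's barrier reads 91.2 kcal/mol at M06-2X/def2-TZVP and 90.4 kcal/mol at ωB97M-V/def2-TZVP, a move by -0.8 kcal/mol. Of its class 53 steps are computed alike: for them that move has a median of -0.5 kcal/mol, and eight of ten lie between -2.0 kcal/mol and +0.8 kcal/mol: this step lies inside that span. In the median the class hardly moves, by -0.5 kcal/mol: what matters is the allowance; the barrier at ωB97M-V/def2-TZVP of a next step computed alike is estimated by its barrier at M06-2X/def2-TZVP with the class's median added, give or take 1.5 kcal/mol: eight of ten or more of the counted steps lay inside. Taken as it is, this step's barrier at M06-2X/def2-TZVP misses the one at ωB97M-V/def2-TZVP by 0.8 kcal/mol; adding the median gives 90.7 kcal/mol and leaves 0.3 kcal/mol: within the allowance. This step belongs to the 53 steps counted.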